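Begin with what the drawing holds: `CC(C)(C)O[C:3](=[CH2:9])[CH-:1][N+:7](C)=[CH2:6]>>CC(C)(C)O[C:3]1=[CH:1][N:7](C)[CH2:6][CH2:9]1`. A tert-butoxy group sits on C3, and C3 is joined by a double bond to the methylene end C9. A methyl group sits on N7, which bears the formal positive charge and a double bond to the other methylene end, C6. Between C3 and N7 stands C1, with one hydrogen and the formal negative charge. C6 and C9 each carry two hydrogens and no other substituent.

As drawn, from left to right, this step is a 1,5-electrocyclisation of a C-vinyl azomethine ylide.

What must change? One bond forms, C6-C9. The product has a five-membered ring containing the nitrogen. In the drawing, C1-C3 rises to a double bond, while N7-C6 and C3-C9 each drop to a single bond. No bond breaks as drawn.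

A drawing leaves the path itself open, so what has to be known? Does the path pause at an intermediate? The path runs in one stage, and the saddle point has a single imaginary frequency of 351i cm-1.

How close have the two methylene ends come there? The optimised structure has a C6-C9 distance of 2.47 Å at the transition state, set against a C6-C9 distance of 1.54 Å at the product end of the path.

A distance alone leaves the bonding unmeasured, and a measure has to be named. The bond orders are of Wiberg's kind, in the IAO basis and the charges are IAO charges, at B3LYP-D3(BJ)/def2-SVP. How far has the new bond come? The saddle point has C6-C9 with a bond order of 0.42 at the transition state, and C6-C9 stands at 31% of its change in bond order. What of the three bonds whose order shifts? The same structure carries C1-C3 with a bond order of 1.43, N7-C6 with a bond order of 1.32 and C3-C9 with a bond order of 1.40. Where between reactant and product does that place the saddle point? This is an early transition state.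

Does charge shift at the two carbons that meet? The reactant carries a charge of -0.35 e on C6 at the reactant end of the path, beside a charge of -0.40 e on C9. The saddle point carries a charge of -0.25 e on C6 at the transition state, beside a charge of -0.40 e on C9.

Only now can energies be asked for, and their terms need stating. The level is B3LYP-D3(BJ)/def2-TZVP//B3LYP-D3(BJ)/def2-SVP in the gas phase and the energies are given in free energy (low modes after Grimme, 1 atm), unless something else is named; a barrier is counted from the minimum at the reactant end of the path. How high is the climb? The calculation gives a 10.9 kcal/mol barrier in free energy (low modes after Grimme, 1 atm) above the minimum at the reactant end of the path at B3LYP-D3(BJ)/def2-TZVP//B3LYP-D3(BJ)/def2-SVP in the gas phase. And where does the step end? It ends, as computed, with a -29.9 kcal/mol reaction energy in free energy (low modes after Grimme, 1 atm) between the minima at the two ends of the path at B3LYP-D3(BJ)/def2-TZVP//B3LYP-D3(BJ)/def2-SVP in the gas phase.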